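We start with the groups around the reacting atoms in `CC(=O)[C@H]1[C@H](N(C)C)[C@@H:1]2[C:5](=O)[O:6][C@H:3]1[CH:7]=[CH:2]2`. C1 is bonded to the carbonyl carbon C5, to the alkene carbon C2 and to the ring carbon that bears the dimethylamino group. C3 is bonded to the ring oxygen O6, to the alkene carbon C7 and to the ring carbon that bears the acetyl group. C5 and O6 are bonded to each other, so a bridge of two atoms spans C1 and C3.

Let us write the whole step on the board: `CC(=O)[C@H]1[C@H](N(C)C)[C@@H:1]2[C:5](=O)[O:6][C@H:3]1[CH:7]=[CH:2]2>>O=[C:5]=[O:6].CC(=O)[C@H]1[C@H](N(C)C)[CH:1]=[CH:2][CH:7]=[CH:3]1`.

The step drawn here, read from left to right, is a retro-Diels-Alder loss of carbon dioxide from the bicyclic adduct of a 2-pyrone and an alkene.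

Two bonds break, C1-C5 and C3-O6. C5 and O6 leave as carbon dioxide, `O=C=O`, and the carbocycle remains as the diene `CC(=O)[C@@H]1[CH:3]=[CH:7][CH:2]=[CH:1][C@H]1N(C)C`. C1-C2, C7-C3 and C5-O6 each rise to a double bond, and C2-C7 drops to a single bond.

Before any calculation, what would the structures lead us to expect? The forecaster pictured a single concerted transition state on a path of one stage. The forecaster thought the carbon-oxygen bond would be the weaker and the more polarizable of the two. Stretching C3-O6 should build negative charge on the departing fragment and cation character at C3, and C7 and C2 should stabilize that charge. The forecaster concluded that C3-O6 would be further along at the transition state, with C1-C5 lagging. The forecaster argued that both bonds would have to stretch far before the new conjugation paid back, so it expected a late transition state. The forecaster judged that the effects of the ring and of the substituents on the barrier would roughly cancel.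

Now we walk the path from the reactant end, and we agree on two conventions for it. Unless something else is named, an energy here is an electronic energy at B3LYP-D3(BJ)/def2-SVP in the gas phase, and a barrier is counted from the minimum at the reactant end of the path. For the bonds, bond orders are Wiberg bond orders in the IAO basis.

Where on the way does the saddle point stand? The transition state lies at 51% of the stretch of the path in which the bonds change. The atoms to watch there are C1, C5, C3 and O6. At 51% of the stretch of the path in which the bonds change the electronic energy at B3LYP-D3(BJ)/def2-SVP in the gas phase is 31.7 kcal/mol above the minimum at the reactant end of the path, with C1-C5 at 1.78 Å (bond order 0.61), C3-O6 at 2.19 Å (0.27).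

How far have the two breaking bonds come by then? The blind forecast that the transition state would be late does not hold: the two breaking bonds have made 53% of their change in bond order at the transition state, on average: by that measure (under 40% early, over 60% late) it is central; where it lies on the way, in per cent of the stretch, is another measure.

Do C1-C5 and C3-O6 move together or one after the other? The blind forecast that C3-O6 would change before C1-C5 along the path holds: along the path C1-C5 lags behind C3-O6. In the calculation, C3-O6 reaches half of its change at 37% of the stretch of the path in which the bonds change, and C1-C5 reaches half of its change at 59% of that stretch. The course of the bonds: the blind forecast that the path would run in one stage holds: along the path the bonds change in one stage.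

How high is the climb to that saddle point? It comes out as a 39.0 kcal/mol barrier in electronic energy above the minimum at the reactant end of the path at ωB97M-V/def2-TZVP//B3LYP-D3(BJ)/def2-SVP in the gas phase, beside a 31.7 kcal/mol barrier in electronic energy above the minimum at the reactant end of the path at B3LYP-D3(BJ)/def2-SVP in the gas phase. The blind forecast of 31.0 kcal/mol for the barrier in electronic energy above the minimum at the reactant end of the path at B3LYP-D3(BJ)/def2-SVP in the gas phase lies 0.7 kcal/mol under the calculated value and counts as a hit.

On the far side of the saddle point, we return to C1-C5 and C3-O6. At 98% of the stretch of the path in which the bonds change the electronic energy at B3LYP-D3(BJ)/def2-SVP in the gas phase is 11.0 kcal/mol above the minimum at the reactant end of the path, with C1-C5 at 2.39 Å (bond order 0.08), C3-O6 at 2.51 Å (0.02). At 98% of that stretch the path is not yet at its end: the energy there lies 19.8 kcal/mol above the minimum at the product end of the path. The step has a reaction energy in electronic energy between the minima at the two ends of the path at B3LYP-D3(BJ)/def2-SVP in the gas phase that comes to -8.8 kcal/mol.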